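Which way round does the triple bond add across the sulfur compound, and how high is the barrier each way?

Let us begin with the two molecules as drawn. The first is `C[C:4](C)=[S+:5][O-:2]`. Its C4 carries two methyl groups and a double bond to S5, which bears the positive charge, and S5 in turn carries O2, which bears the negative charge. The second is `COCC[C:3]#[CH:1]`. Its C1 is the bare end of the triple bond, with a single hydrogen, while C3 is the other end and carries the methoxyethyl chain. The atoms that take up new bonds are C4 and O2 on one side, with S5 between them, and C1 and C3 on the other.

You can pair those ends in two ways, and it helps to write both down. In the first pairing, `C[C:4](C)=[S+:5][O-:2].COCC[C:3]#[CH:1]>>COCC[C:3]1=[CH:1][C:4](C)(C)[S:5][O:2]1`, C4-C1 forms and O2-C3 forms. That puts the substituted carbon at oxygen and gives `COCCC1=CC(C)(C)SO1`. In the second pairing, `C[C:4](C)=[S+:5][O-:2].COCC[C:3]#[CH:1]>>COCC[C:3]1=[CH:1][O:2][S:5][C:4]1(C)C`, C4-C3 forms and O2-C1 forms. That puts the substituted carbon at carbon and gives `COCC[C:3]1=[CH:1][O:2][S:5][C:4]1(C)C`. Each product holds a five-membered ring, and in each of them C4-S5 drops to a single bond and C1-C3 drops to a double bond.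

That leaves three things open. How far have the new bonds come at each transition state? Which pairing has the lower barrier? And what distinguishes the two transition states?

Let us settle one convention for the bonds: by bond order is meant the Wiberg bond order in the IAO basis, at B3LYP-D3(BJ)/def2-SVP. Take the substituted carbon at oxygen path now. At its transition state the reacting atoms form a ring of five atoms. In the calculation, C4-C1 has made 36% of its change in bond order at the transition state of the substituted carbon at oxygen path, and O2-C3 has made 24% of its change in bond order. Averaging the pair, the two forming bonds have made 30% of their change in bond order on average.

Now turn to the substituted carbon at carbon path, whose transition state also has a ring of five reacting atoms. Here, C4-C3 has made 32% of its change in bond order at the transition state of the substituted carbon at carbon path, and O2-C1 has made 30% of its change in bond order. For this pair, the two forming bonds have made 31% of their change in bond order on average.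

With both transition states in view, we can ask about their heights. For the energies, unless the sentence names something else, read every energy as electronic energy at ωB97M-V/def2-TZVP on geometries from B3LYP-D3(BJ)/def2-SVP in the gas phase and every barrier as measured from the separated molecules. The calculation finds that from the substituted carbon at carbon path to the substituted carbon at oxygen path the barrier in electronic energy above the separated molecules at ωB97M-V/def2-TZVP//B3LYP-D3(BJ)/def2-SVP in the gas phase goes down by 1.3 kcal/mol, from 25.4 kcal/mol to 24.1 kcal/mol. On your question of the pairing, the substituted carbon at oxygen path is favoured over the substituted carbon at carbon path, of the paths computed.

What, then, sets the two transition states apart? Begin with the forming bonds: the mean share of their change in bond order that the two forming bonds have made at the transition state of the substituted carbon at carbon path, 31%, and that at the transition state of the substituted carbon at oxygen path, 30%, are about the same. Placed on the path as a whole, the transition state is early in both paths.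

Next, how evenly do the two new bonds grow on each path? Here the computed values give a contrast: the synchronicity at the transition state of the substituted carbon at carbon path, 0.97, is larger than that at the transition state of the substituted carbon at oxygen path, 0.79. Looking at the one path by itself, at the transition state of the substituted carbon at carbon path, C4-C3 and O2-C1 are about equally far along.

Now for the two five-membered rings at the end of each path. Setting the products side by side, the reaction energy in electronic energy between the separate, relaxed molecules of the two sides at ωB97M-V/def2-TZVP//B3LYP-D3(BJ)/def2-SVP in the gas phase on the substituted carbon at oxygen path, -48.2 kcal/mol, is lower than that on the substituted carbon at carbon path, -45.4 kcal/mol.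

Finally, here are the barriers once more, on the geometry's own method: the barrier in electronic energy above the separated molecules at B3LYP-D3(BJ)/def2-SVP in the gas phase on the substituted carbon at oxygen path, 14.4 kcal/mol, is lower than that on the substituted carbon at carbon path, 15.5 kcal/mol.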